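I look at the step as drawn: `CC(C)(C)[NH2+:8][BH3-:7].C[CH:9]=[O:1]>>CC(C)(C)[NH:8][BH2:7].C[CH2:9][OH:1]`. The forecaster thought at once of two hydrogens that would cross from one molecule to the other in a single passage. I set the class down before anything else. As drawn, from left to right, this step is a transfer of two hydrogens from an amine borane to a carbonyl group. I name the molecules too. Partner A is `[BH3-:7][NH2+:8]C(C)(C)C`, which bears N8, H7, B7 and H8, and partner B is `C[CH:9]=[O:1]`, which bears O1 and C9.

I read the drawing. Nitrogen bears a tert-butyl group and two hydrogens, and boron bears three hydrogens. Formal plus stands on nitrogen and formal minus on boron. The other molecule has a methyl group on C9, and C9 is double-bonded to O1. On the right of the arrow, the former H7 sits on C9 and the former H8 sits on O1. Boron and nitrogen are still joined there.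

Now the reasoning from the structures alone. The forecaster reasoned that the two hydrogens would travel unevenly. It reasoned that boron would give up H7 readily to the electrophilic carbon C9. Oxygen should grow more basic as H7 arrives, and only then should it pull H8 off N8. The forecaster pictured H7 as well on its way at the saddle point. It expected the bond from H8 to N8 to be only slightly stretched. It expected the contact from H8 to O1 to be still long.

The barrier came next. The forecaster thought that the tert-butyl group would make H7 a somewhat better donor. It thought that the methyl group would make C9 a slightly weaker acceptor. The forecaster judged that these two effects would roughly cancel, and it guessed a figure for the barrier on that footing.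

Last, the position of the saddle point. The forecaster argued that a strongly exothermic step would keep the saddle point from being late. The forecaster concluded that the saddle point would be central overall.

I take the computed structures now, one bond at a time. I begin at the nitrogen end, where I go from H8-N8 at 1.03 Å at the reactant end of the path to H8-N8 at 1.15 Å at the transition state. For that end, the forecast of 1.10 Å for H8-N8 came out 0.05 Å too short, which counts as a hit.

I move to the oxygen end. The computed path has H8-O1 at 0.97 Å at the product end of the path, and it passes through H8-O1 at 1.36 Å at the transition state. The forecast of 1.55 Å for H8-O1 came out 0.19 Å too long.

Now H7. On the boron side I go from B7-H7 at 1.22 Å at the reactant end of the path to B7-H7 at 1.38 Å at the transition state. On the carbon side I read H7-C9 at 1.37 Å and then H7-C9 at 1.11 Å at the product end of the path.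

Is this one event? The saddle point carries a single imaginary frequency of 740i cm-1. The path has a single stage.

I want bond orders next. The charges are IAO charges and the bond orders are of Wiberg's kind, in the IAO basis, at B3LYP-D3(BJ)/def2-SVP. For H8 I read H8-N8 with a bond order of 0.59 at the transition state and H8-O1 with a bond order of 0.30. For H7 I read B7-H7 with a bond order of 0.49 and H7-C9 with a bond order of 0.45. How far has each come? H8-O1 stands at 30% of its change in bond order, and H8-N8 stands at 30% of its change in bond order. On the other hydrogen, H7-C9 stands at 47% of its change in bond order, and B7-H7 stands at 49% of its change in bond order. The four forming and breaking bonds have made 39% of their change in bond order on average. As for where the saddle point sits on the path, the blind forecast that the transition state would be central does not hold: the saddle point is early.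

I check the charge flow. Partner A has given up 0.28 e of charge at the transition state, and partner B has taken up 0.28 e of charge at the transition state.

Energies remain. The level is ωB97M-V/def2-TZVP//B3LYP-D3(BJ)/def2-SVP in the gas phase and the energies are given in electronic energy, unless something else is named; a barrier is counted from the separated molecules. I take the cost of bending the partners. The electronic distortion energy of partner A at B3LYP-D3(BJ)/def2-SVP in the gas phase, 20.1 kcal/mol, is larger than that of partner B, 15.8 kcal/mol. Against that cost stands an electronic interaction energy of -37.9 kcal/mol between the two distorted partners at the transition state at B3LYP-D3(BJ)/def2-SVP in the gas phase. For the whole step I note a reaction energy in electronic energy between the separate, relaxed molecules of the two sides at ωB97M-V/def2-TZVP//B3LYP-D3(BJ)/def2-SVP in the gas phase that comes to -20.1 kcal/mol.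

Then the climb itself. One route to it gives a 3.1 kcal/mol barrier in electronic energy above the separated molecules at ωB97X-D/6-311+G(d,p)//B3LYP-D3(BJ)/def2-SVP in the gas phase. The other gives a 4.5 kcal/mol barrier in electronic energy above the separated molecules at ωB97M-V/def2-TZVP//B3LYP-D3(BJ)/def2-SVP in the gas phase. The blind forecast of 21.0 kcal/mol for the barrier in electronic energy above the separated molecules at ωB97M-V/def2-TZVP//B3LYP-D3(BJ)/def2-SVP in the gas phase came out 16.5 kcal/mol too high.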